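As drawn, `C/[N+:7]([CH2-:2])=[CH:6]\C#N.O=[N+]([O-])[CH:9]=[CH2:8]>>C[N:7]1[CH2:2][C@H:9]([N+](=O)[O-])[CH2:8][C@@H:6]1C#N` places a cyano group on C6, a nitro group on C9 and a methyl group on N7, the atom that stands between C2 and C6. The step drawn here, read from left to right, is a 1,3-dipolar cycloaddition of an azomethine ylide to an alkene.

The ylide, `C/[N+:7]([CH2-:2])=[CH:6]\C#N`, offers a chain of three labelled atoms, C2, N7 and C6. C2 is a methylene end with two hydrogens and no further group, and it carries the formal negative charge. N7 carries the formal positive charge and the methyl group, and a double bond joins it to C6. C6 bears one hydrogen and the cyano group, which is attached through its carbon.

The alkene, `O=[N+]([O-])[CH:9]=[CH2:8]`, is nitroethene. C9 bears one hydrogen and the nitro group, which is attached through its nitrogen. C8 is a methylene end with two hydrogens and no further group, and a double bond joins it to C9.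

Two new carbon-carbon bonds appear in the drawing. C6-C8 forms between the cyano-bearing carbon of the ylide and the unsubstituted end of the alkene. C2-C9 forms between the unsubstituted end of the ylide and the nitro-bearing carbon of the alkene. Each substituted carbon thus meets an unsubstituted one. C8-C9 drops to a single bond, and so does C6-N7. Every atom of the two reactants stays in the product, and neither partner gives up a fragment.

The product, `C[N:7]1[CH2:2][C@H:9]([N+](=O)[O-])[CH2:8][C@@H:6]1C#N`, is a pyrrolidine, with a five-membered ring made up of N7, C2, C9, C8 and C6. Around that ring the methyl group stays on N7, the nitro group on C9 and the cyano group on C6. C8 is now the methylene between the two substituted carbons, and C2 the methylene between N7 and C9. C6 and C9 are drawn as stereocentres. The formal charges of C2 and N7 are gone from the drawing of the product, while those within the nitro group remain. The transition state of this step has the endo shape.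

How far a bond has come means the share that it has made of its change in Wiberg bond order between the path's two ends; energies are electronic, at B3LYP-D3(BJ)/def2-SVP, in the gas phase, counted from the complex of the two partners. This step's barrier is 0.7 kcal/mol and its reaction energy -44.4 kcal/mol. At the saddle point C6-C8 measures 2.34 Å (bond order 0.29) and C2-C9 measures 2.56 Å (bond order 0.18). On the mean the two forming bonds have come 17% of their way at the saddle point; the 258 steps of its class computed alike show a median of 27%, eight of ten between 20% and 30%: this step lies under the lower end of that span. Halved at the median of their reaction energies, -43.0 kcal/mol, these steps show a median of 26% at the saddle points of the more downhill half and of 27% in the other half: within a point of each other: in this class the two halves do not part; this step is of the more downhill half. Three classes computed alike, in the order of their median reaction energies, each with that median and with the median of how far the bonds have come at its saddle points: this step's own class, 258 steps: -43.0 kcal/mol, 27%; 415 steps of the kind a 1,3-dipolar cycloaddition of a nitrone to an alkene: -20.9 kcal/mol, 39%; 333 steps of the kind a cheletropic loss of carbon monoxide from a cyclic ketone to a diene: +28.4 kcal/mol, 58%. On a next step of this step's class allow for 7 points to either side of the class's median: eight of ten or more of its steps lie within that. For steps of this kind the more reliable ωB97M-V/def2-TZVP puts the reaction energy about 9 kcal/mol lower than B3LYP-D3(BJ)/def2-SVP does, which would make it about -53 kcal/mol for this step. At ωB97M-V/def2-TZVP the median reaction energy for this step's class would be about -52 kcal/mol in place of -43.0 kcal/mol.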